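`C[Si](C)(C)[N:8]=[N+:7]=[N-:4].COC[CH:5]=[CH2:1]>>COC[C@H:5]1[N:8]([Si](C)(C)C)[N:7]=[N:4][CH2:1]1`

`C[Si](C)(C)[N:8]=[N+:7]=[N-:4].O=[N+]([O-])[CH:5]=[CH2:1]>>C[Si](C)(C)[N:8]1[N:7]=[N:4][CH2:1][C@@H:5]1[N+](=O)[O-]`

The two reactions drawn here belong to one class: read from left to right, each is a 1,3-dipolar cycloaddition of an azide to an alkene.

Both reactions use the same azide, trimethylsilyl azide, in which a silicon atom bearing three methyl groups is bound to N8 of the nitrogen chain N8-N7-N4. Each alkene has the double bond C5-C1, with C1 a terminal methylene carbon. In both members, the two ends of the nitrogen chain add across that double bond: N8-C5 forms, and N4-C1 forms. Two bonds form, and no bond is drawn as breaking. C5-C1 drops to a single bond, and N8-N7 drops to a single bond. The one group that is changed stands on C5, an atom that gains a bond. In the methoxymethyl member the alkene is methyl allyl ether, whose C5 carries a methylene carbon joined to an oxygen atom, which bears a methyl group. In the nitro member the alkene is nitroethene, whose C5 is bound directly to the nitrogen of a nitro group, with a formal positive charge on that nitrogen and a formal negative charge on one oxygen. Each product is a five-membered triazoline ring of N8, N7, N4, C1 and C5, with a double bond between N7 and N4, the silyl group on N8 and the changed group on C5.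

Each structure is the one optimised at B3LYP-D3(BJ)/def2-SVP, whatever the level of its energy; a barrier means, for both members, the height above the separated molecules; every barrier below is an electronic energy in the gas phase; two barriers that lie 1.0 kcal/mol or less apart count as too close to call.

At B3LYP-D3(BJ)/def2-SVP the calculation gives 16.5 kcal/mol for the methoxymethyl member and 10.1 kcal/mol for the nitro member; the gap is 6.4 kcal/mol, and the lower barrier is the nitro member's.

The methoxymethyl member comes to a barrier of 22.1 kcal/mol at ωB97M-V/def2-TZVP, the nitro member to one of 17.2 kcal/mol; the gap is 4.9 kcal/mol, and the lower barrier is the nitro member's.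

The barriers move by +5.6 kcal/mol for the methoxymethyl member and by +7.1 kcal/mol for the nitro member between B3LYP-D3(BJ)/def2-SVP and ωB97M-V/def2-TZVP; with its sign, as the nitro member's barrier less the methoxymethyl member's, the gap reads -6.4 kcal/mol and then -4.9 kcal/mol: a move of 1.5 kcal/mol.

With 490 pairs of 505 reactions of this class counted, barriers move by 6.2 kcal/mol in the median, gaps by 0.4 kcal/mol, each taken without its sign; in eight of ten pairs the gap moves by 0.8 kcal/mol at most; among the 278 pairs with a called gap at B3LYP-D3(BJ)/def2-SVP the order is the same at ωB97M-V/def2-TZVP for 240, the other way round for none and too close to call for 38; this pair is among those counted.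

Should a further pair of this class come up, the gap at B3LYP-D3(BJ)/def2-SVP stands for the gap at ωB97M-V/def2-TZVP, give or take 0.8 kcal/mol in eight cases of ten; the barriers themselves move at least twice as far: 6.2 kcal/mol in the median against 0.4 kcal/mol; the 0.8 kcal/mol comes from the spread of the gaps' moves and holds nothing of the error of either level.

The gap of this pair moves by 1.5 kcal/mol, which lies beyond the 0.8 kcal/mol of eight in ten; the pair's order holds: the nitro member has the lower barrier at B3LYP-D3(BJ)/def2-SVP and at ωB97M-V/def2-TZVP.

How often such an estimate holds was counted on some computed cases of the class; for further cases it may hold less often.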